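Note to self, start from the drawing, with two methyl groups on one reacting carbon and an amino group and a hydroxyl group on the other: `C[C:9](C)=[N:4][C:6](N)(O)[NH2:8]>>C[C:9](C)(/[N:4]=[C:6](/N)O)[NH2:8]`. A class here gathers steps in which the same bonds change; in this step a carbon-nitrogen bond forms, a carbon-nitrogen bond breaks, a carbon-nitrogen single bond becomes a double bond and a carbon-nitrogen double bond becomes a single bond; its fellow members are steps that start from one molecule, from a public data set, recomputed here. Membership goes by the changing bonds and by which of them share an atom, not by what else the molecule bears; the largest member has 10 non-hydrogen atoms. Now the atoms one at a time, reactant side. C9 carries its two methyl groups and a double bond to N4, and that is all it has. N4 bears no hydrogen and links C9 to C6 as the one atom between them. C6 is a saturated carbon with all four bonds to heteroatoms: N4, N8, another amino group and the hydroxyl group. The two amino groups on C6 are identical as drawn, and the labels pick out N8 as the one that reacts. In this step N8 changes carbon. C6-N8 breaks and C9-N8 forms. C9-N4 drops to a single bond and C6-N4 rises to a double bond, all in the same step. At the saddle point C9, N4, C6 and N8 form a ring of four atoms. New in the product are the amino group on C9, now a saturated carbon, and the double bond from N4 to C6, which is left with one amino group and the hydroxyl group. The geometries come from B3LYP-D3(BJ)/def2-SVP; the barriers, electronic energies in the gas phase, count from the minimum at the reactant end of the path. At M06-2X/def2-TZVP this step's barrier is 48.1 kcal/mol, at ωB97M-V/def2-TZVP 46.4 kcal/mol: a move by -1.7 kcal/mol. For that change the class's median is -1.6 kcal/mol over 116 steps computed alike; eight of ten lie between -2.4 kcal/mol and -0.6 kcal/mol; this step lies inside that span. For a next step computed alike expect the barrier at ωB97M-V/def2-TZVP within 1.0 kcal/mol of its barrier at M06-2X/def2-TZVP plus the class's median: eight of ten or more of the counted steps lay inside. Left as it stands, this step's 48.1 kcal/mol at M06-2X/def2-TZVP lies 1.7 kcal/mol from its barrier at ωB97M-V/def2-TZVP; the sum with the median, 46.5 kcal/mol, is 0.1 kcal/mol off, within the allowance. This step is one of the 116 steps counted.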